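Two reactions to read side by side, the methyl member `C/[CH:3]=[S+:8]/[O-:9].C[C:5]#[C:7]c1ccoc1>>C[C@@H:3]1[S:8][O:9][C:5](C)=[C:7]1c1ccoc1` and the methoxymethyl member `COC/[CH:3]=[S+:8]/[O-:9].C[C:5]#[C:7]c1ccoc1>>COC[C@H:3]1[S:8][O:9][C:5](C)=[C:7]1c1ccoc1`. One class holds both reactions shown: taken from left to right as drawn, either one is a 1,3-dipolar cycloaddition of a sulfine (a thiocarbonyl oxide) to an alkyne.

The single change sits on C3: the methyl member has a methyl group there, the methoxymethyl member a methoxymethyl group. Left-hand side, either member: two molecules. One is the sulfine, with C3 double-bonded to S8, S8 carrying the formal plus charge and O9, bonded to S8, carrying the formal minus charge. The other is the alkyne, C5 and C7 joined by the triple bond, with a methyl group on C5 and a furan ring on C7. Right-hand side, either member: one molecule, with a five-membered ring running C3, C7, C5, O9, S8 and back to C3, and no formal charges. Two bonds are new: C3-C7 and O9-C5. C3-S8 drops to a single bond, and C7-C5 drops to a double bond. C3 is now a stereocentre, drawn with one configuration in each member. The changed group is attached directly to C3 on both sides, so it stands on an atom whose bonds change. In the methoxymethyl member a methylene carbon binds C3, and the ether oxygen stands one atom beyond it.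

A difference of 1.0 kcal/mol or less is too close to call; above that, the lower reaction energy is the more negative or less positive one; the four reaction energies are electronic energies, computed at B3LYP-D3(BJ)/def2-SVP; the four numbers rest on the structures optimised in the gas phase; right-hand side less left-hand side, taken between the separate, relaxed molecules of the two sides: that is either member's reaction energy. The reaction energies in the gas phase are -62.6 kcal/mol (the methyl member) and -65.1 kcal/mol (the methoxymethyl member): a difference of 2.5 kcal/mol, and the methoxymethyl member lies lower. In a conductor-like polarizable continuum model of toluene the reaction energy of the methyl member is -60.1 kcal/mol and that of the methoxymethyl member -62.3 kcal/mol; the two differ by 2.2 kcal/mol, with the methoxymethyl member the lower. The difference, the methoxymethyl member's reaction energy less the methyl member's, is itself a reaction energy: that of a formal exchange, the methoxymethyl member's reaction run forwards and the methyl member's run backwards. As the medium changes, the methyl member's reaction energy shifts by +2.5 kcal/mol, the methoxymethyl member's by +2.8 kcal/mol; the difference was -2.5 kcal/mol and becomes -2.2 kcal/mol: a change of 0.3 kcal/mol. From 461 reactions of this class 566 pairs were formed and counted: signs aside, the median is 2.5 kcal/mol for a reaction energy's shift and 0.3 kcal/mol for a difference's change, and 0.5 kcal/mol bounds the change in eight pairs out of ten; ranking is possible in the gas phase for 435 pairs: in the conductor-like model of toluene the ranking comes out the same in 422, opposite in none, too close to call in 13; this pair is part of that count. For a pair of the class that was not counted, the difference in the gas phase serves as the estimate in the conductor-like model of toluene, to within 0.5 kcal/mol eight times out of ten; the lower member stays the lower in 422 of 435 pairs that can be ranked; the 0.3 kcal/mol of a difference compares with 2.5 kcal/mol for a reaction energy on its own: at least double; what is measured is the change of medium, not the error of the continuum model. For this pair the rule is off by 0.3 kcal/mol, a miss within the 0.5 kcal/mol that covers eight pairs in ten; the methoxymethyl member stays the lower member, in the gas phase and in the conductor-like model of toluene.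

How often such an estimate holds was counted on some computed cases of the class; for further cases it may hold less often.

Oxidised sulfur needs a larger basis than def2-SVP. B3LYP-D3(BJ)/def2-SVP puts the gas-phase reaction energies too low: on the same geometries ωB97M-V/def2-TZVP gives -51.4 kcal/mol for the methyl member and -52.8 kcal/mol for the methoxymethyl member.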